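What does this step have to do, and how high is its barrier: `C=C[N:3]=[N+:6]=[N-:1].NC(=O)[CH:4]=[CH2:9]>>C=C[N:3]1[N:6]=[N:1][CH2:9][C@@H:4]1C(N)=O`?

Two bonds have to be made: N3-C4 and N1-C9. Nothing has to be broken outright, yet two drawn double bonds are given up: N3-N6 drops to a single bond, and C4-C9 drops to a single bond.

Let us read the two partners in turn. The left partner, `C=C[N:3]=[N+:6]=[N-:1]`, is an azide, a chain of three nitrogens. N3 is the inner end of that chain and carries a vinyl group, N6 in the middle bears the formal plus charge, and N1 at the free end bears the formal minus charge. The right partner, `[CH2:9]=[CH:4]C(N)=O`, is an amide on a carbon-carbon double bond: C4 carries the amide group, and C9 is the methylene end.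

Now pair up the ends. N3 bonds to C4, the carbon with the amide group, and N1 bonds to C9, the methylene end. Go round the product, `C=C[N:3]1[N:6]=[N:1][CH2:9][C@@H:4]1C(N)=O`: N3, N6, N1, C9, C4 and back to N3, so a five-membered ring closes. N6-N1 is drawn as a double bond on both sides. The product as drawn carries no formal charges: the plus on N6 and the minus on N1 are gone. C4 is now a stereocentre, bonded to N3, C9, the amide carbon and one hydrogen. C9 keeps its two hydrogens, so no hydrogen moves anywhere in the step.

Both new bonds belong to the same step. At the saddle point the five reacting atoms form a ring, and in that transition state the amide carbonyl group is s-trans to the reacting C4-C9 double bond.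

Energies are electronic, at B3LYP-D3(BJ)/def2-SVP; the barrier is counted from the complex of the two partners; each number in a solvent rests on single points at the gas-phase geometries and is set against the gas phase; 0.5 kcal/mol or less counts as about the same. For this step the calculation finds a barrier of 16.8 kcal/mol in the gas phase. The vinyl group on N3 and the amide group on C4 stand unchanged on both sides of the reaction as drawn. With the conductor-like model, acetonitrile raises the barrier by 0.6 kcal/mol; toluene raises it by 0.3 kcal/mol: the second counts as about the same as in the gas phase. With SMD, acetonitrile raises the barrier by 0.1 kcal/mol; toluene lowers it by 0.3 kcal/mol: both count as about the same as in the gas phase. Between the conductor-like model and SMD the barrier differs most for toluene: by 0.6 kcal/mol, SMD's being the lower. By charge is meant the IAO charge. The labelled atoms are the three azide nitrogens N3, N6 and N1 and the two double-bond carbons C4 and C9; at them N3-C4 and N1-C9 form, N3-N6 drops to a single bond, C4-C9 drops to a single bond, and N6-N1 is drawn double on both sides. Signs aside, the labelled atoms bear 0.28 e less charge at the transition state than at the reactant end of the path. Of every 100 steps computed alike whose labelled atoms bear over 0.10 e less charge, signs aside, at the transition state, acetonitrile in the conductor-like model lowers the barrier in 31, leaves it about the same in 38 and raises it in 31: this step is one of the 31 with the higher barrier; in SMD acetonitrile leaves this step's barrier about the same.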